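`Clc1ccc([C:3]#[N+:9][S-:8])cc1.c1csc([C:1]#[CH:5])c1`

I start with the drawn structures. Every member has the same alkyne, `[CH:5]#[C:1]c1cccs1`. Its thiophene ring sits on C1, and C5 carries a hydrogen. C1 and C5 are joined by a triple bond as drawn. The other partner is a chain of three atoms: C3, N9 and S8. As drawn, C3 and N9 share a triple bond, N9 has a formal plus charge and S8 a formal minus charge.

I write the change out for one member: `Clc1ccc([C:3]#[N+:9][S-:8])cc1.c1csc([C:1]#[CH:5])c1>>Clc1ccc(-[c:3]2[n:9][s:8][c:1](-c3cccs3)[cH:5]2)cc1`. Two bonds form: C3-C5 and S8-C1. The chain and the alkyne close up through C3, N9, S8, C1 and C5. The drawn product holds a new five-membered ring. The thiophene ring stays on C1, and C5 keeps its hydrogen.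

What varies sits directly on C3, one bond from the new C3-C5. I go through the four partners. In `[S-:8][N+:9]#[C:3]c1ccc(Cl)cc1` a benzene ring is attached to C3, and its chlorine stands para to C3. In `COC(=O)C[C:3]#[N+:9][S-:8]` a methylene carbon is attached to C3, and that carbon carries the ester group. In `CCC[C:3]#[N+:9][S-:8]` the group is a plain saturated chain of three carbons. In `Fc1ccccc1[C:3]#[N+:9][S-:8]` a benzene ring is attached to C3 again, and its fluorine stands ortho, on the ring carbon next to the attachment point.

I sort them now. Two members put a benzene ring on C3. Two members put a saturated carbon on C3. The ring members differ in the halogen and its place. The saturated members differ in what lies along the chain.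

Before any energy, I take the forecaster's reasoning from the structures alone. The forecaster reasoned that the ranking would have to come from what the group on C3 does to the dipole over C3, N9 and S8. The forecaster argued that an aryl group on C3 would stabilise the dipole by conjugation, and that this stabilisation would have to be given up as the dipole bends at the transition state. The forecaster thought that conjugation should also spread the frontier orbitals onto the ring and weaken the overlap of C3 with C5. The forecaster expected that the 4-chlorophenyl member would have the highest barrier, because its ring would stay planar and conjugated. The forecaster reasoned that the ortho fluorine would push the 2-fluorophenyl ring out of plane and would pull charge inductively. That member should then sit below the 4-chlorophenyl member but above the other two. The forecaster judged that the propyl member would have the lowest barrier, because it would have no conjugation to lose. The forecaster thought that the ester one carbon away from C3 would pull charge and lower the dipole orbitals slightly, which should put the (methoxycarbonyl)methyl member just above propyl.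

Now I need energies. What follows is electronic energy at ωB97M-V/def2-TZVP on geometries from B3LYP-D3(BJ)/def2-SVP in the gas phase wherever nothing else is named, with each barrier counted from the complex of the two partners.

Barriers, then. The blind forecast that the barriers would rise in the order the propyl member, the (methoxycarbonyl)methyl member, the 2-fluorophenyl member and the 4-chlorophenyl member stays open: the calculation does not settle it: in rising order of the barrier in electronic energy above the complex of the two partners at ωB97M-V/def2-TZVP//B3LYP-D3(BJ)/def2-SVP in the gas phase: the (methoxycarbonyl)methyl member, 19.2 kcal/mol, and the propyl member, 19.4 kcal/mol, and the 4-chlorophenyl member, 20.1 kcal/mol, and the 2-fluorophenyl member, 20.2 kcal/mol, about the same. The spread comes out as a range of 1.0 kcal/mol between the lowest and the highest value of the barrier in electronic energy above the complex of the two partners at ωB97M-V/def2-TZVP//B3LYP-D3(BJ)/def2-SVP in the gas phase in the series.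

Which other quantity changes from member to member? I take one at a time. The reaction energy comes up for the first look. In rising order of the reaction energy in electronic energy between the minima at the two ends of the path at ωB97M-V/def2-TZVP//B3LYP-D3(BJ)/def2-SVP in the gas phase: the (methoxycarbonyl)methyl member, -80.2 kcal/mol; the 4-chlorophenyl member, -78.8 kcal/mol; the propyl member, -77.1 kcal/mol, and the 2-fluorophenyl member, -76.5 kcal/mol, about the same.

Now the geometry at the saddle point. I keep to the two bonds that form. The optimised structures show lengths of 2.26 Å for C3-C5 and 2.89 Å for S8-C1 at the transition state of the 4-chlorophenyl member. Then come lengths of 2.26 Å for C3-C5 and 2.97 Å for S8-C1 at the transition state of the (methoxycarbonyl)methyl member. Beside them stand lengths of 2.25 Å for C3-C5 and 2.92 Å for S8-C1 at the transition state of the propyl member. The remaining structure has lengths of 2.25 Å for C3-C5 and 2.87 Å for S8-C1 at the transition state of the 2-fluorophenyl member.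

Distances are one view of these bonds. I want the electronic view as well. By bond order is meant the Wiberg bond order in the IAO basis, at B3LYP-D3(BJ)/def2-SVP. On that scale, C3-C5 stands at 20% of its change in bond order at the transition state of the 4-chlorophenyl member, and S8-C1 stands at 15% of its change in bond order. Then C3-C5 stands at 19% of its change in bond order at the transition state of the (methoxycarbonyl)methyl member, and S8-C1 stands at 14% of its change in bond order. The calculation finds that C3-C5 stands at 19% of its change in bond order at the transition state of the propyl member, and S8-C1 stands at 15% of its change in bond order. Computed the same way, C3-C5 stands at 20% of its change in bond order at the transition state of the 2-fluorophenyl member, and S8-C1 stands at 16% of its change in bond order.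

One question remains: where does the saddle point sit along the path? The transition state is early in all four members.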